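`[Ni:4]([Br:3])([C@@H:1]([CH2:6]c1[nH]c(c(-c2ccc(F)cc2)c1)-c1ccc(cc1)S(=O)(=O)C)C(=O)OC)<-[P:5](C(C)C)(C(C)C)C(C)C`

Bonds change around Ni4 in this step: `[Ni:4]([Br:3])([C@@H:1]([CH2:6]c1[nH]c(c(-c2ccc(F)cc2)c1)-c1ccc(cc1)S(=O)(=O)C)C(=O)OC)<-[P:5](C(C)C)(C(C)C)C(C)C>>[NiH:4]<-1(<-[CH:1](=[CH:6]1c1[nH]c(-c2ccc(cc2)S(=O)(C)=O)c(-c2ccc(cc2)F)c1)C(=O)OC)(<-[P:5](C(C)C)(C(C)C)C(C)C)[Br:3]`. By the drawing, Ni4-H6 forms, and C6-H6 breaks; C6 joins Ni4 as part of the bound alkene. As drawn, the step is a beta-hydride elimination at nickel. An arrow marks a ligand atom that lends electrons to the metal, and arrows from neighbouring carbons stand together for one side-on hold. Both geometries and energies were computed with the neural network potential OrbMol v2. The ligands of Ni4 at the start include triisopropylphosphine and bromide. The third group on Ni4 is C1, which bears a methyl ester and joins C6, and C6 bears a pyrrole ring carrying a fluorophenyl and a methylsulfonylphenyl group. Though it is not drawn, at the start H6 and C6 are already held by Ni4, an agostic contact.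

The forecaster had the drawing, the kind of step, the method and a note on the starting form, but no number. The forecaster read the start as primed, with an electron-poor nickel already in contact with the carbon-hydrogen bond, and took this to mean that little reorganisation was needed and that the barrier would be small beside that of an unassisted alkyl. It judged that bromide left the metal fairly electrophilic, which favoured hydride capture, and that the phosphine opposite C1 weakened the nickel-alkyl bond and helped C1 shift toward a side-on hold. Against this it weighed a neutral metal, less hungry for electrons than a cationic one, and a nickel-hydrogen bond forming beside crowded substituents, which gained only moderately. The electron-rich pyrrole ring on C6 seemed able to support developing positive charge there and to lower the barrier somewhat. The ester on C1 strengthened the bond to nickel yet gave an electron-poor alkene that accepted back-donation well, and the forecaster let these effects partly cancel, with a slight net benefit. It placed the saddle point somewhat late in hydrogen transfer, with the contact between nickel and hydrogen only slightly longer than a finished hydride bond.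

The calculation begins with the geometry. In the first minimum Ni4-C6 measures 2.12 Å. C6-H6 is 1.21 Å in the first minimum. In the first minimum the angle C6-H6-Ni4 measures 94°. In the first minimum Ni4-H6 is 1.65 Å, at the transition state 1.44 Å, in the second minimum 1.42 Å. For Ni4-H6 at the saddle point the forecast stood at 1.47 Å, 0.03 Å too long. No length is given for C6-H6 in the transition state, where the method is less sure. Ni4-C1 goes from 1.92 Å in the first minimum to 2.02 Å at the saddle. C1-C6 runs from 1.48 Å in the first minimum to 1.40 Å at the transition state and to 1.37 Å in the second minimum. In the first minimum Ni4-P5 is 2.26 Å, at the transition state 2.20 Å, in the second minimum 2.15 Å. At the transition state Ni4-Br3 reads 2.37 Å; it is 2.31 Å in the first minimum and 2.40 Å in the second minimum. At the end the two groups on the bound alkene stand on opposite sides of the double bond. At the start C1 stands across Ni4 from P5, at the end the former H6 from Br3, and no rearranged form was calculated.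

OrbMol v2 aims to copy ωB97M-V/def2-TZVPD, and a small network trained at that level on similar steps corrected its electronic energies. All three points were computed with paired spins, as a singlet. Gas-phase electronic energy is meant, counted from the starting form, if nothing else is said. The step has a barrier of 2.8 kcal/mol in electronic energy. The path started from one initial conformer. The same step also has a barrier of 1.5 kcal/mol in free energy (298 K, one atmosphere, low modes treated after Grimme). Thermal terms come from the uncorrected potential. Electronic energies contain no zero-point energy, and a hydrogen moves in this step. End minus start comes to 0.9 kcal/mol in electronic energy, and the two count as level. In free energy at 298 K, end minus start is -0.1 kcal/mol. One barrier of the step, forward or back, is near the method's error. On the barrier in electronic energy the forecaster said 8.0 kcal/mol, which is 5.2 kcal/mol too high.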